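The bonds to be made and broken can be read from the labels of `CC(=O)/[CH:8]=[N+:7](\C)[CH2-:5].C/[CH:3]=[CH:6]/CC#N>>CC(=O)[C@@H:8]1[N:7](C)[CH2:5][C@H:3](C)[C@H:6]1CC#N`: C8-C6 and C5-C3 form, and C6-C3 and N7-C8 drop to single bonds. As drawn, from left to right, this step is a 1,3-dipolar cycloaddition of an azomethine ylide to an alkene. Partner A is `[CH2-:5]/[N+:7](C)=[CH:8]/C(C)=O`, which bears C5, N7 and C8, and partner B is `C/[CH:3]=[CH:6]/CC#N`, which bears C3 and C6. In partner A, C8 carries an acetyl group and a hydrogen, N7 carries a methyl group and the formal positive charge, and C5 is a methylene end with the formal negative charge. In partner B, C3 carries a methyl group and C6 a cyanomethyl group. The product is a five-membered ring with one nitrogen atom.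

Several questions stand open. Do the new bonds arise in one stage or in two? How far apart are the reacting carbons at the saddle point, and which of the two new bonds has come further? Along the path the bonds change in one stage. The optimised saddle point has 2.50 Å for C8-C6 and 2.21 Å for C5-C3 at the transition state, and the product end of the path has a C8-C6 distance of 1.57 Å at the product end of the path and a C5-C3 distance of 1.56 Å. In what follows, by bond order is meant the Wiberg bond order in the IAO basis, by charge the IAO charge, at B3LYP-D3(BJ)/def2-SVP. For the new bonds, the bond order of C5-C3 at the transition state, 0.37, is larger than that of C8-C6, 0.25. C8-C6 stands at 26% of its change in bond order at the transition state, and C5-C3 stands at 38% of its change in bond order. Of the bonds already present, the saddle point has C6-C3 with a bond order of 1.54 and C5-N7 with a bond order of 1.35. Where does this place the saddle point between reactants and product? On average the two forming bonds stand at 32% of their change in bond order. This is an early transition state.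

Which partner gives electrons on the way there? Partner A has given up 0.10 e of charge at the transition state, and partner B has taken up 0.10 e of charge at the transition state. Among the frontier orbitals, the gap from the HOMO of partner A to the LUMO of partner B at B3LYP-D3(BJ)/def2-SVP, 5.3 eV, is smaller than the gap from the HOMO of partner B to the LUMO of partner A at B3LYP-D3(BJ)/def2-SVP, 5.8 eV.

What does it cost to bend each partner into shape, and how high is the barrier? The setting, unless another is named: free energy (harmonic, 1 M), ωB97M-V/def2-TZVP//B3LYP-D3(BJ)/def2-SVP, the gas phase, with a barrier measured from the separated molecules. The electronic distortion energy of partner A at B3LYP-D3(BJ)/def2-SVP in the gas phase, 10.1 kcal/mol, and that of partner B, 10.3 kcal/mol, are about the same. Opposite these costs stands an electronic interaction energy of -20.8 kcal/mol between the two distorted partners at the transition state at B3LYP-D3(BJ)/def2-SVP in the gas phase. For the climb as a whole, the calculation gives a 17.2 kcal/mol barrier at ωB97M-V/def2-TZVP//B3LYP-D3(BJ)/def2-SVP in the gas phase, in free energy (harmonic, 1 M), above the separated molecules. Where does the step end? The path closes the ring with a reaction energy of -44.5 kcal/mol at ωB97M-V/def2-TZVP//B3LYP-D3(BJ)/def2-SVP in the gas phase, in free energy (harmonic, 1 M), between the separate, relaxed molecules of the two sides.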